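How far must one ring bond stretch before this step reaches its saddle point, and what does that passage cost? The step as drawn is `COc1ccc([C:7]2=[N:1][C@H:2](C)[CH2:3]2)cc1>>COc1ccc([C:7](/[N:1]=[CH:2]\C)=[CH2:3])cc1`. As drawn, from left to right, this step is a four-electron ring opening of a 1-azetine.

The drawn reactant holds a four-membered ring. Its atoms run C7, N1, C2, C3, with a double bond between C7 and N1. C7 carries an aryl group with a methoxy group at the para position, C2 carries a methyl group, and C3 is a methylene. The aryl group thus sits on an atom with two ring bonds that change, and the methyl group sits at one end of the bond that is lost.

Reading across to the product, C3-C2 breaks, C3-C7 rises to a double bond, N1-C2 rises to a double bond, and C7-N1 drops to a single bond. The drawing shows no new link between atoms that were unbonded. Three questions stay open from the structures alone. How long is C3-C2 at the saddle point? How far has each bond order moved there? Does either end of the breaking bond take up charge?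

The optimised reactant has C3-C2 measuring 1.56 Å at the reactant end of the path, and the saddle point, with a single imaginary frequency of 646i cm-1, has C3-C2 measuring 2.17 Å at the transition state. Throughout, bond orders are Wiberg bond orders in the IAO basis and charges are IAO charges, at B3LYP-D3(BJ)/def2-SVP. C3-C2 stands at 48% of its change in bond order at the transition state. In absolute terms, the breaking bond retains a bond order of 0.54 for C3-C2. The other three bonds of the ring stand at a bond order of 1.31 for C3-C7, a bond order of 1.37 for N1-C2 and a bond order of 1.47 for C7-N1.

Next, the charges at the two ends of the breaking bond. At one end, the calculation has C3 with a charge of -0.30 e at the reactant end of the path and C3 with a charge of -0.38 e at the transition state. At the other end, it has C2 with a charge of 0.03 e at the reactant end of the path and C2 with a charge of 0.08 e at the transition state.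

Where on the path does this structure lie? The saddle point is central. As for the course of the bond changes, along the path the bonds change in one stage.

That leaves the cost. For the energies, the level is PBE0-D3(BJ)/def2-SVP//B3LYP-D3(BJ)/def2-SVP in the gas phase and the energies are given in electronic energy with zero-point energy, unless something else is named; a barrier is counted from the minimum at the reactant end of the path. The climb to the saddle point comes out as a barrier of 40.2 kcal/mol in electronic energy with zero-point energy above the minimum at the reactant end of the path at PBE0-D3(BJ)/def2-SVP//B3LYP-D3(BJ)/def2-SVP in the gas phase. The step closes with a 2.6 kcal/mol reaction energy in electronic energy with zero-point energy between the minima at the two ends of the path at PBE0-D3(BJ)/def2-SVP//B3LYP-D3(BJ)/def2-SVP in the gas phase.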